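Drawn with labels, the step is `COC(=O)c1ccc(/[CH:1]=[CH:6]/[CH2:9][B:7](F)F)cc1>>COC(=O)c1ccc([C@@H:1]([CH:6]=[CH2:9])[B:7](F)F)cc1`. B7 bears two fluorines and sits on the methylene end C9. C9 is joined to C6, C6 is double bonded to C1, and C1 bears a benzene ring with an ester group in the para position. As drawn, from left to right, this step is a 1,3-borotropic shift of an allylboron compound. B7-C1 forms and B7-C9 breaks. C6-C1 drops to a single bond and C9-C6 rises to a double bond.

The forecaster reasoned that the empty orbital on B7 would reach over to C1 and make the shift easy. It reasoned that the fluorines would donate lone-pair density into that orbital and raise the barrier. It also reasoned that the ester group would make the alkene a poorer donor toward boron. For the reaction energy, the forecaster expected a cost from the loss of conjugation and alkene substitution. It mistakenly expected the aryl ring on C1 to donate into the boron orbital and repay part of that cost, though the saturated C1 of the product keeps the ring out of conjugation with boron, and it concluded that the product should lie above the reactant.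

Barriers are counted from the reactant at its lowest located minimum; unless something else is named they are given in electronic energy, in the gas phase, at ωB97M-V/def2-TZVP//B3LYP-D3(BJ)/def2-SVP. The calculation finds a barrier of 31.9 kcal/mol in electronic energy above the reactant at its lowest located minimum at ωB97M-V/def2-TZVP//B3LYP-D3(BJ)/def2-SVP in the gas phase. The blind forecast of 22.0 kcal/mol for the barrier in electronic energy above the reactant at its lowest located minimum at ωB97M-V/def2-TZVP//B3LYP-D3(BJ)/def2-SVP in the gas phase lies 9.9 kcal/mol under the calculated value.

This number is the lowest rung of a ladder of energies. Its next rung is a barrier of 31.2 kcal/mol in electronic energy with zero-point energy above the reactant at its lowest located minimum at ωB97M-V/def2-TZVP//B3LYP-D3(BJ)/def2-SVP in the gas phase. Going from electronic energy to electronic energy with zero-point energy at B3LYP-D3(BJ)/def2-SVP in the gas phase moves the barrier, counted from the reactant at its lowest located minimum, by 0.7 kcal/mol, which counts as about the same. The rung after it is a barrier of 30.6 kcal/mol in enthalpy above the reactant at its lowest located minimum at ωB97M-V/def2-TZVP//B3LYP-D3(BJ)/def2-SVP in the gas phase. Going from electronic energy to enthalpy at B3LYP-D3(BJ)/def2-SVP in the gas phase lowers the barrier, counted from the reactant at its lowest located minimum, by 1.3 kcal/mol. Then comes a barrier of 33.7 kcal/mol in free energy (harmonic, 1 atm) above the reactant at its lowest located minimum at ωB97M-V/def2-TZVP//B3LYP-D3(BJ)/def2-SVP in the gas phase. Going from electronic energy to free energy (harmonic, 1 atm) at B3LYP-D3(BJ)/def2-SVP in the gas phase raises the barrier, counted from the reactant at its lowest located minimum, by 1.8 kcal/mol.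

In the treatment of low modes after Grimme, the entropy of each vibration lies between that of a harmonic oscillator and that of a free rotor, closer to the rotor the softer the vibration, while zero-point energy and enthalpy stay harmonic. That treatment gives a barrier of 32.5 kcal/mol in free energy (low modes after Grimme, 1 atm) above the reactant at its lowest located minimum at ωB97M-V/def2-TZVP//B3LYP-D3(BJ)/def2-SVP in the gas phase. Going from electronic energy to free energy (low modes after Grimme, 1 atm) at B3LYP-D3(BJ)/def2-SVP in the gas phase moves the barrier, counted from the reactant at its lowest located minimum, by 0.6 kcal/mol, which counts as about the same. The change of standard state brings a barrier of 33.7 kcal/mol in free energy (harmonic, 1 M) above the reactant at its lowest located minimum at ωB97M-V/def2-TZVP//B3LYP-D3(BJ)/def2-SVP in the gas phase, and beside it stands a barrier of 32.5 kcal/mol in free energy (low modes after Grimme, 1 M) above the reactant at its lowest located minimum at ωB97M-V/def2-TZVP//B3LYP-D3(BJ)/def2-SVP in the gas phase.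

The minimum at the reactant end of the path is a starting point of its own, and from it the count comes to a barrier of 31.5 kcal/mol in electronic energy above the minimum at the reactant end of the path at ωB97M-V/def2-TZVP//B3LYP-D3(BJ)/def2-SVP in the gas phase.

The step ends with a 5.3 kcal/mol reaction energy in electronic energy between the minima at the two ends of the path at ωB97M-V/def2-TZVP//B3LYP-D3(BJ)/def2-SVP in the gas phase. The path also has a 7.0 kcal/mol reaction energy in electronic energy between the minima at the two ends of the path at B3LYP-D3(BJ)/def2-SVP in the gas phase. The two sides show a 5.4 kcal/mol reaction energy in electronic energy between the separate, relaxed molecules of the two sides at ωB97M-V/def2-TZVP//B3LYP-D3(BJ)/def2-SVP in the gas phase. The blind forecast of 4.0 kcal/mol for the reaction energy in electronic energy between the separate, relaxed molecules of the two sides at ωB97M-V/def2-TZVP//B3LYP-D3(BJ)/def2-SVP in the gas phase lies 1.4 kcal/mol under the calculated value and counts as a hit.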